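In the reaction `COC/[CH:7]=[CH:4]/[CH:9]=[CH:6]/C.c1coc([CH:3]=[O:2])n1>>COC[C@H:7]1[CH:4]=[CH:9][C@@H:6](C)[C@@H:3](c2ncco2)[O:2]1`, a methoxymethyl group stands on C7 at one end of a four-carbon chain, and a methyl group stands on C6 at the other end. The carbonyl carbon C3 carries an oxazole ring through the ring carbon between its oxygen and nitrogen. C4-C7 and C6-C9 are the two double bonds of the chain, and C9-C4 joins them. The step drawn here, read from left to right, is a hetero-Diels-Alder reaction of a diene with a heterodienophile. C6-C3 forms and C7-O2 forms. C4-C7 drops to a single bond, C6-C9 drops to a single bond, C3-O2 drops to a single bond, and C9-C4 rises to a double bond. The product is a six-membered ring with one oxygen atom. The transition state on this path is the endo one.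

From these structures a forecaster would expect the carbonyl group to be a poor dienophile, given its strong and polarized carbon-oxygen pi bond. The forecaster reasoned that the electron-withdrawing oxazole ring should lower the empty orbital of the carbonyl group and that the alkyl groups on the diene ends should raise the filled orbital of the diene. It expected only a moderate gain from this orbital match. The forecaster argued that the substituents on both diene ends and the ring on the aldehyde would add a cost in the endo transition state, and that the diene would have to adopt its s-cis arrangement. The barrier should therefore lie clearly above those of activated all-carbon cycloadditions. For the reaction energy, the forecaster reasoned that two pi bonds would be traded for two new single bonds, and that the conjugation between aldehyde and oxazole would be lost. The step should release a moderate amount of energy, less than its all-carbon analogues would.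

What follows is electronic energy at ωB97M-V/def2-TZVP on geometries from B3LYP-D3(BJ)/def2-SVP in the gas phase, with each barrier counted from the separated molecules, wherever nothing else is named. The calculation finds a 17.3 kcal/mol barrier at ωB97M-V/def2-TZVP//B3LYP-D3(BJ)/def2-SVP in the gas phase, in electronic energy, above the separated molecules for the endo transition state. For the height of this barrier, the blind forecast of 27.0 kcal/mol for the barrier in electronic energy above the separated molecules at ωB97M-V/def2-TZVP//B3LYP-D3(BJ)/def2-SVP in the gas phase lies 9.7 kcal/mol over the calculated value.

Vibrations enter first, with a 19.4 kcal/mol barrier at ωB97M-V/def2-TZVP//B3LYP-D3(BJ)/def2-SVP in the gas phase, in electronic energy with zero-point energy, above the separated molecules. The enthalpy of activation is the enthalpy of the transition state minus that of the separated molecules, which adds thermal terms to the electronic and zero-point energies. This saddle point comes with an 18.5 kcal/mol barrier at ωB97M-V/def2-TZVP//B3LYP-D3(BJ)/def2-SVP in the gas phase, in enthalpy, above the separated molecules. Next comes a 33.6 kcal/mol barrier at ωB97M-V/def2-TZVP//B3LYP-D3(BJ)/def2-SVP in the gas phase, in free energy (harmonic, 1 atm), above the separated molecules. The treatment of low modes gives a 34.2 kcal/mol barrier at ωB97M-V/def2-TZVP//B3LYP-D3(BJ)/def2-SVP in the gas phase, in free energy (low modes after Grimme, 1 atm), above the separated molecules. A change of standard state gives a 31.7 kcal/mol barrier at ωB97M-V/def2-TZVP//B3LYP-D3(BJ)/def2-SVP in the gas phase, in free energy (harmonic, 1 M), above the separated molecules. Both changes at once give a 32.3 kcal/mol barrier at ωB97M-V/def2-TZVP//B3LYP-D3(BJ)/def2-SVP in the gas phase, in free energy (low modes after Grimme, 1 M), above the separated molecules.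

Level after level on the same structures (the saddle point and the minima on both sides, from B3LYP-D3(BJ)/def2-SVP), the barrier in electronic energy above the separated molecules in the gas phase reads 11.5 kcal/mol at B3LYP-D3(BJ)/def2-SVP, 17.8 kcal/mol at M06-2X/def2-TZVP, 9.7 kcal/mol at PBE0-D3(BJ)/def2-SVP and 17.3 kcal/mol at ωB97M-V/def2-TZVP. Two shifts set these entries against the level of the geometries. Going from B3LYP-D3(BJ)/def2-SVP to M06-2X/def2-TZVP//B3LYP-D3(BJ)/def2-SVP, in electronic energy in the gas phase, raises the barrier, counted from the separated molecules, by 6.3 kcal/mol, and going from B3LYP-D3(BJ)/def2-SVP to PBE0-D3(BJ)/def2-SVP//B3LYP-D3(BJ)/def2-SVP, in electronic energy in the gas phase, lowers the barrier, counted from the separated molecules, by 1.8 kcal/mol.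

The path closes with a -20.4 kcal/mol reaction energy at ωB97M-V/def2-TZVP//B3LYP-D3(BJ)/def2-SVP in the gas phase, in electronic energy, between the minima at the two ends of the path. The geometry's own level gives a -14.6 kcal/mol reaction energy at B3LYP-D3(BJ)/def2-SVP in the gas phase, in electronic energy, between the minima at the two ends of the path. The separate molecules give a -25.5 kcal/mol reaction energy at ωB97M-V/def2-TZVP//B3LYP-D3(BJ)/def2-SVP in the gas phase, in electronic energy, between the separate, relaxed molecules of the two sides. The blind forecast of -16.0 kcal/mol for the reaction energy in electronic energy between the separate, relaxed molecules of the two sides at ωB97M-V/def2-TZVP//B3LYP-D3(BJ)/def2-SVP in the gas phase lies 9.5 kcal/mol over the calculated value.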